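`CO[C:3](=[CH2:7])[O:2][CH2:5][C:1]#[C:6]C1CCCC1>>CO[C:3]([CH2:7][C:6](C1CCCC1)=[C:1]=[CH2:5])=[O:2]`

`CO[C:3](=[CH2:7])[O:2][CH2:5][C:1]#[C:6]c1cccc(C(F)(F)F)c1>>CO[C:3]([CH2:7][C:6](c1cccc(C(F)(F)F)c1)=[C:1]=[CH2:5])=[O:2]`

The two reactions drawn here belong to one class: read from left to right, each is a propargyl Claisen-type [3,3]-sigmatropic rearrangement to an allene.

The cyclopentyl member and the 3-(trifluoromethyl)phenyl member differ at one place: the group on C6. In the cyclopentyl member, a saturated ring of five carbons is joined to C6 through one of its ring carbons. In the 3-(trifluoromethyl)phenyl member, C6 carries a benzene ring through one ring carbon, with a trifluoromethyl group at the meta position of that ring. Each starting molecule has a carbon, C3, that bears a methoxy group, the oxygen O2 and a double bond to the methylene carbon C7. O2 leads on to the methylene carbon C5, and C5 is joined to C1, one end of the C1-C6 triple bond. In both reactions, the carbon-carbon bond C7-C6 forms and O2-C5 breaks in the same step, and the reacting atoms make a ring of six atoms: C7, C3, O2, C5, C1 and C6. C3-O2 rises to a double bond, C7-C3 drops to a single bond, C5-C1 rises to a double bond, and the C1-C6 triple bond becomes a double bond. The changed group sits directly on C6, an atom that gains a bond. Each product is an allene: C5 is its methylene end, C1 its centre, and C6 carries the changed group and C7. That methylene carbon links to a methyl ester, with C3 as the carbonyl carbon and O2 as the carbonyl oxygen.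

The two barriers have the same kind of zero: the reactant at its lowest located minimum; the level B3LYP-D3(BJ)/def2-SVP and the gas phase apply to every barrier here; both kinds of energy are computed on one set of geometries, optimised at B3LYP-D3(BJ)/def2-SVP, with the harmonic frequencies from there; gaps of 1.0 kcal/mol or less are left uncalled; the free energies are for 298.15 K, each molecule taken as an ideal gas at 1 atm.

In electronic energy, the cyclopentyl member has a barrier of 22.0 kcal/mol and the 3-(trifluoromethyl)phenyl member one of 22.4 kcal/mol: 0.4 kcal/mol apart, and so too close to call.

The cyclopentyl member's barrier stands at 20.8 kcal/mol and the 3-(trifluoromethyl)phenyl member's at 23.3 kcal/mol in free energy: the cyclopentyl member has the lower barrier, by 2.5 kcal/mol.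

Between electronic energy and free energy the two barriers move by -1.2 kcal/mol (the cyclopentyl member) and +0.9 kcal/mol (the 3-(trifluoromethyl)phenyl member); with its sign, as the 3-(trifluoromethyl)phenyl member's barrier less the cyclopentyl member's, the gap reads +0.4 kcal/mol and then +2.5 kcal/mol: a move of 2.1 kcal/mol.

For the 100 pairs counted in this class, which 73 reactions make up, the sizes of the moves have these medians: 0.9 kcal/mol for a barrier, 0.6 kcal/mol for a gap; for eight of ten gaps the move is 0.9 kcal/mol or less; where the gap is called in electronic energy, in 77 pairs, the order holds in free energy in 69, turns in none and is too close to call in 8; this pair is one of those counted.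

Should a further pair of this class come up, what the gap is in electronic energy serves as the estimate in free energy, and eight of ten stay within 0.9 kcal/mol of that; a barrier by itself moves by 0.9 kcal/mol in the median, more than a gap (0.6 kcal/mol) but less than twice as far; what is counted is what the change of the kind of energy does to a pair's gap, not the error of the harmonic treatment.

For this pair the gap's move is 2.1 kcal/mol: beyond the 0.9 kcal/mol that covers eight cases of ten; too close to call in electronic energy, the pair's order is called in free energy: the cyclopentyl member has the lower barrier.

How often such an estimate holds was counted on some computed cases of the class; for further cases it may hold less often.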